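`C=C/[CH:9]=[CH:5]\[CH:6]=[CH:4]/[CH2:1]C1CCC1>>C=C[CH2:9]/[CH:5]=[CH:6]\[CH:4]=[CH:1]\C1CCC1`

`C=C/[CH:9]=[CH:5]\[CH:6]=[CH:4]/[CH2:1]c1ccccc1Cl>>C=C[CH2:9]/[CH:5]=[CH:6]\[CH:4]=[CH:1]\c1ccccc1Cl`

The two reactions shown share their class: either one, taken from left to right as drawn, is a [1,5]-sigmatropic hydrogen shift.

The cyclobutyl member and the 2-chlorophenyl member share one open carbon chain: a vinyl group on C9, then C5, C6, C4 and C1 in a row. On the left-hand side of each reaction stands a triene with the vinyl group, a C5-C9 double bond and a C4-C6 double bond, and C1 is a saturated carbon that carries H1, a second hydrogen and the varied group. On the right-hand side stands an isomer of that triene in which C9 is the saturated carbon, carrying H1 between the vinyl group and C5.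

The H1-C9 bond is new on the right-hand side, and the H1-C1 bond is gone. C1-C4 rises to a double bond, and C6-C5 rises to a double bond. C4-C6 drops to a single bond, and C5-C9 drops to a single bond.

One group is changed from member to member: a four-membered carbon ring in the cyclobutyl member, and in the 2-chlorophenyl member a benzene ring with chlorine on the ring carbon next to the point of attachment. On both sides of both reactions this group stands directly on C1, one of the atoms whose bonds change.

Lower means more negative or less positive, and a lower member is named only where the two differ by more than 1.0 kcal/mol; at neither level is a structure relaxed again: reactants and products stand as optimised at B3LYP-D3(BJ)/def2-SVP; right-hand side less left-hand side, taken between the reactant and the product, each at its lowest located minimum: that is either member's reaction energy; the reaction energies compared are electronic ones, for the gas phase. At M06-2X/def2-TZVP the reaction energy of the cyclobutyl member is 3.2 kcal/mol and that of the 2-chlorophenyl member 2.0 kcal/mol: a difference of 1.2 kcal/mol, and the 2-chlorophenyl member lies lower. The cyclobutyl member has a reaction energy of 2.6 kcal/mol at ωB97M-V/def2-TZVP, the 2-chlorophenyl member one of 1.9 kcal/mol: a difference of 0.7 kcal/mol, too close to call. The 2-chlorophenyl member's reaction energy less the cyclobutyl member's equals the energy of an exchange on paper, in which the 2-chlorophenyl member's reaction runs forwards and the cyclobutyl member's backwards. Putting ωB97M-V/def2-TZVP in place of M06-2X/def2-TZVP shifts the cyclobutyl member's reaction energy by -0.6 kcal/mol and the 2-chlorophenyl member's by -0.1 kcal/mol; that takes the difference from -1.2 kcal/mol to -0.7 kcal/mol: a change of 0.5 kcal/mol. Within the class (243 counted pairs from 139 reactions), a pair's difference changes by a median of 0.2 kcal/mol, against 0.6 kcal/mol for a reaction energy alone, both as sizes; in eight pairs out of ten the change is 0.6 kcal/mol or less; a lower member is named at M06-2X/def2-TZVP in 125 pairs; at ωB97M-V/def2-TZVP that member stays lower in 118, gives way in none, and the call is too close in 7; this pair is one of the pairs counted for the class. If a pair is a new one of this class, take the difference as it stands at M06-2X/def2-TZVP and use that value at ωB97M-V/def2-TZVP: eight pairs out of ten stay within 0.6 kcal/mol; in 118 of the 125 ranked pairs the lower member stays the same; a difference changes by 0.2 kcal/mol in the median, a reaction energy on its own shifts by 0.6 kcal/mol: at least twice as much; the 0.6 kcal/mol reflects how the differences scatter, not how accurate either level is. Carried over unchanged, this pair's difference would be off by 0.5 kcal/mol, within the 0.6 kcal/mol allowed; and a ranking is possible at M06-2X/def2-TZVP (the 2-chlorophenyl member lower) but not at ωB97M-V/def2-TZVP.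

How often such an estimate holds was counted on some computed cases of the class; for further cases it may hold less often.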